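`CS(=O)(=O)[C:4]([CH:5]=[CH2:1])=[CH2:6].O=C[C:2](Br)=[CH2:3]`

Look at the ring of six atoms in which the bonds change. You count round it from the diene, through C1, C5, C4 and C6, and then across the partner `[CH2:3]=[C:2](Br)C=O`, through C3 and C2. Which bonds change? Two bonds form, C1-C2 and C6-C3. C5-C4 rises to a double bond, and C1-C5, C4-C6 and C2-C3 each drop to a single bond.

Now for the one change between the two reactions in front of you. The diene carries a methylsulfonyl group on C4 in `[CH2:1]=[CH:5][C:4](=[CH2:6])S(C)(=O)=O` and a methyl group on C4 in `[CH2:1]=[CH:5][C:4](=[CH2:6])C`; the partner stays untouched. Where does that place the group? C4 takes part in neither forming bond, yet it stands directly next to C6, one end of C6-C3, and two bonds away from C1. That leaves you three questions to keep in mind. What happens to the barrier? What happens to the two forming bonds at the transition state? And where does each reaction end?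

Take the barrier. Here energies are given in electronic energy at ωB97M-V/def2-TZVP//B3LYP-D3(BJ)/def2-SVP in the gas phase, unless something else is named, and a barrier is counted from the separated molecules. The members are compared by their exo transition states, and the endo ones are left out. Going from the methyl member to the methylsulfonyl member lowers the barrier in electronic energy above the separated molecules at ωB97M-V/def2-TZVP//B3LYP-D3(BJ)/def2-SVP in the gas phase by 1.2 kcal/mol, from 16.4 kcal/mol to 15.2 kcal/mol.

Now open up each transition state. C6 is the neighbour of C4. The bond to ask about is C6-C3, and then C1-C2. How long is each of them? C6-C3 at the transition state of the methylsulfonyl member, 2.00 Å, is shorter than C1-C2, 2.70 Å, and C6-C3 at the transition state of the methyl member, 2.01 Å, is shorter than C1-C2, 2.72 Å.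

Which of the two new bonds has come further? You need one convention for that: by bond order is meant the Wiberg bond order in the IAO basis, at B3LYP-D3(BJ)/def2-SVP. At the transition state of the methylsulfonyl member, C1-C2 is less advanced than C6-C3, and C6-C3 is further along than C1-C2 at the transition state of the methyl member. Does the change on C4 reach these bonds at all? Set the members side by side: the two members are about the same in the C1-C2 distance, the C6-C3 distance, the share of its change in bond order that C1-C2 has made and the share of its change in bond order that C6-C3 has made, all at the transition state.

And where on the path does the saddle point lie? The transition state is early in both members.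

Where does each reaction end? The products `CS(=O)(=O)[C:4]1=[CH:5][CH2:1][C@@:2](Br)(C=O)[CH2:3][CH2:6]1` and `C[C:4]1=[CH:5][CH2:1][C@@:2](Br)(C=O)[CH2:3][CH2:6]1` each have a ring of six atoms as drawn, with the double bond now between C4 and C5, and with the bromine and the aldehyde group on C2. The calculation compares the two ends like this: the reaction energy in electronic energy between the separate, relaxed molecules of the two sides at ωB97M-V/def2-TZVP//B3LYP-D3(BJ)/def2-SVP in the gas phase for the methyl member, -49.9 kcal/mol, is higher than that for the methylsulfonyl member, -53.0 kcal/mol.

Finally, put the two barriers side by side with the method of the geometries: the barrier in electronic energy above the separated molecules at B3LYP-D3(BJ)/def2-SVP in the gas phase for the methyl member, 8.3 kcal/mol, and that for the methylsulfonyl member, 7.5 kcal/mol, are about the same.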